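The bonds to make in `C/[CH:5]=[N+:6](/C)[O-:9].c1coc(C[C:4]#[CH:7])n1>>C[C@H:5]1[N:6](C)[O:9][CH:7]=[C:4]1Cc1ncco1` are two: C5-C4 forms from the nitrone carbon to the inner alkyne carbon, and O9-C7 forms from the nitrone oxygen to the terminal alkyne carbon. In the same step, C5-N6 drops to a single bond and the triple bond C4-C7 ends up as a double bond. The first partner is a small nitrone: C5 carries a hydrogen and a methyl group, N6 carries a second methyl group and the formal positive charge, and O9 carries the formal negative charge. The other partner is a terminal alkyne: C7 carries only its hydrogen, and C4 carries a methylene group. That methylene is joined to an oxazole ring at the carbon between the ring oxygen and the ring nitrogen. What is new in the product is a five-membered ring made of C5, N6, O9, C7 and C4, with the formal charges gone. C5 is now a saturated stereocentre, N6 an uncharged ring nitrogen, and O9 an uncharged ring oxygen bonded to both N6 and C7.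

For this reaction's class there is a card (the numbers of one class's reactions, counted together), made from 39 reactions that we computed ourselves; as drawn, each is a 1,3-dipolar cycloaddition of a nitrone to an alkyne; they all pair a nitrone with a terminal alkyne; where a reaction has more than one path, the card counts the one that bonds the substituted carbon of the alkyne to the carbon end of the dipole. A barrier counts from the separated molecules; all energies are electronic, at ωB97M-V/def2-TZVP//B3LYP-D3(BJ)/def2-SVP in the gas phase. 11.8 kcal/mol is the card's median barrier, and 9.1 kcal/mol to 13.7 kcal/mol holds eight of ten of its barriers. As an estimate for a member left out, the median of the others has a mean absolute error of 1.8 kcal/mol; for 62% of the members it lies within two kcal/mol. For this reaction the estimate, the median of the other members, is 11.6 kcal/mol. Calculated, this reaction's barrier is 13.4 kcal/mol. Against the card's middle eight tenths this barrier lies inside the span. At 1.8 kcal/mol too low, the estimate's miss is about as large as the card's mean error of 1.8 kcal/mol. At the saddle point, the card has C5-C4 between 2.16 Å and 2.26 Å in eight of ten reactions and estimates 2.23 Å; calculated: 2.19 Å; the card has O9-C7 between 1.98 Å and 2.12 Å in eight of ten reactions and estimates 2.07 Å; calculated: 2.09 Å.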